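Which of the numbers quoted for this step is "the barrier"?

All of them can be correct, each with its own starting point, level and medium, so let us take them in turn. Look at the drawing first: `C[C:2]([CH:7]=[CH2:5])=[CH2:1].Brc1ccc(C[CH:9]=[O:6])cc1>>C[C:2]1=[CH:7][CH2:5][O:6][C@@H:9](Cc2ccc(Br)cc2)[CH2:1]1`. The molecule on the left carries a methyl group on C2, and C2 also holds the methylene end C1. The other methylene end, C5, hangs on C7. The molecule on the right has a doubly bonded oxygen, O6, on C9. C9 also bears a hydrogen and a methylene group, and that methylene group leads to a benzene ring with a bromine atom para to it.

As drawn, from left to right, this step is a hetero-Diels-Alder reaction of a diene with a heterodienophile.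

Two bonds form, C1-C9 and C5-O6. C2-C7 rises to a double bond. C1-C2 drops to a single bond, C7-C5 drops to a single bond and C9-O6 drops to a single bond. The product is a ring of six atoms. At the endo transition state, the reacting atoms form a ring of six atoms.

How high does that saddle point stand, then? Counted from where, and how far does the number move when the count changes?

We need one convention to start from: the level is ωB97M-V/def2-TZVP//B3LYP-D3(BJ)/def2-SVP in the gas phase, the energies are given in electronic energy and a barrier is counted from the separated molecules, unless something else is named. This step has a barrier of 24.4 kcal/mol in electronic energy above the separated molecules at ωB97M-V/def2-TZVP//B3LYP-D3(BJ)/def2-SVP in the gas phase.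

Now move the starting point of the count. Two partners can be counted from apart or from the complex that they form. Counted from the complex, the same saddle point carries a barrier of 26.0 kcal/mol in electronic energy above the complex of the two partners at ωB97M-V/def2-TZVP//B3LYP-D3(BJ)/def2-SVP in the gas phase.

The two zeros can also be compared at the level that produced the geometries. Counted from the complex of the two partners the barrier in electronic energy at B3LYP-D3(BJ)/def2-SVP in the gas phase is 2.9 kcal/mol higher than counted from the separated molecules. The depth of the complex is no sharp number here: in a double-zeta basis close partners borrow each other's basis functions, and that lowers both the complex and the transition state by a few kcal/mol against the separated molecules.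

Next, hold the structures still and vary the level of theory. Keeping the structures of the saddle point and of the minima on both sides as B3LYP-D3(BJ)/def2-SVP gave them, the barrier in electronic energy above the separated molecules in the gas phase is 18.5 kcal/mol at B3LYP-D3(BJ)/def2-SVP, 17.6 kcal/mol at B3LYP-D3(BJ)/6-31G(d), 20.5 kcal/mol at M06-2X/6-31G(d), 21.6 kcal/mol at ωB97X-D/def2-SVP and 24.4 kcal/mol at ωB97M-V/def2-TZVP.

Take the shifts one at a time. With B3LYP-D3(BJ)/def2-SVP as the reference, B3LYP-D3(BJ)/6-31G(d)//B3LYP-D3(BJ)/def2-SVP moves the barrier, counted from the separated molecules, by no more than 0.9 kcal/mol, in electronic energy in the gas phase: the two values count as about the same. Turning to a change of functional, with B3LYP-D3(BJ)/def2-SVP as the reference, M06-2X/6-31G(d)//B3LYP-D3(BJ)/def2-SVP gives a barrier, counted from the separated molecules, that is 2.0 kcal/mol higher, in electronic energy in the gas phase, and with B3LYP-D3(BJ)/def2-SVP as the reference, ωB97X-D/def2-SVP//B3LYP-D3(BJ)/def2-SVP gives a barrier, counted from the separated molecules, that is 3.1 kcal/mol higher, in electronic energy in the gas phase.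

The last thing to vary is the medium. At B3LYP-D3(BJ)/def2-SVP, in electronic energy, a conductor-like polarizable continuum model of toluene in place of the gas phase moves the barrier, counted from the separated molecules, by 0.5 kcal/mol: the two values count as about the same, and at B3LYP-D3(BJ)/def2-SVP, in electronic energy, the SMD (solvation model based on density) continuum model of toluene in place of the gas phase moves the barrier, counted from the separated molecules, by 0.7 kcal/mol: the two values count as about the same. The other solvent comes next. At B3LYP-D3(BJ)/def2-SVP, in electronic energy, a conductor-like polarizable continuum model of acetonitrile in place of the gas phase moves the barrier, counted from the separated molecules, by 0.9 kcal/mol: the two values count as about the same, and at B3LYP-D3(BJ)/def2-SVP, in electronic energy, the SMD (solvation model based on density) continuum model of acetonitrile in place of the gas phase moves the barrier, counted from the separated molecules, by 0.8 kcal/mol: the two values count as about the same.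

That leaves the place where the step leads, the ring product. The path shows a reaction energy of -24.4 kcal/mol in electronic energy between the minima at the two ends of the path at B3LYP-D3(BJ)/def2-SVP in the gas phase. The step shows a reaction energy of -25.2 kcal/mol in electronic energy between the minima at the two ends of the path at ωB97M-V/def2-TZVP//B3LYP-D3(BJ)/def2-SVP in the gas phase.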